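`O[C@]1(C)/C2[C@H](C(C/C=C(\C(=O)\C=2)C)(C)C)C[CH2:5]1.[O:7][N:9]1C(c2c(cccc2)C1=O)=O`

What does it cost the phthalimide oxyl to pull H5 off C5?

Here is the reaction as drawn; read it slowly: `O[C@]1(C)/C2[C@H](C(C/C=C(\C(=O)\C=2)C)(C)C)C[CH2:5]1.[O:7][N:9]1C(c2c(cccc2)C1=O)=O>>O=C1/C=C2/[C@](O)(C)[CH:5]C[C@H]2C(C)(C/C=C\1C)C.C1(c2c(C(=O)[N:9]1[OH:7])cccc2)=O`

This is a hydrogen atom transfer to the phthalimide N-oxyl radical.

Look at the left side. The substrate has a five-membered ring fused to an eight-membered ring, and the eight-membered ring holds a ketone and two carbon-carbon double bonds. Now find C5. It is a methylene group carrying H5. One neighbour is a second methylene group; the other bears a methyl group and a hydroxyl group. What about the other partner? O7 is the oxygen drawn as the radical centre, it sits on N9, and N9 stands between the two carbonyl groups of the phthalimide.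

What has to change? C5-H5 breaks. H5-O7 forms. On the right you have a carbon radical at C5, and O7 bears the former H5.

That leaves you with open questions. How far does H5 stand from C5 and from O7 at the saddle? Does the bond between N9 and O7 respond? How large is the barrier? Where does the step land?

Take the reference lengths. The substrate has a C5-H5 distance of 1.09 Å at the start of the path, and the other side has an H5-O7 distance of 0.98 Å at the product end of the path. Now the saddle point: it shows 1.19 Å for H5-O7 and 1.34 Å for C5-H5 in the transition structure.

What of the bond between N9 and O7? Set the three structures side by side and you find an N9-O7 length of 1.25 Å at the path's start, N9-O7 at 1.33 Å in the transition state and N9-O7 at 1.36 Å at the product end of the path.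

Now for the energies: gas-phase free energy (low modes treated after Grimme, at 298 K and 1 atm) is meant, counted from the complex of both partners. The source of both energies and geometries is a neural network potential, OrbMol v2. The potential approximates ωB97M-V/def2-TZVPD. The electronic energies were corrected by a small network trained on similar steps at the potential's target DFT level.

So how high is the climb? This step carries a barrier of 22.0 kcal/mol. The barrier counts from one arrangement and conformer of the partners, and a lower one may exist.

And where does the step land? Here you have a reaction energy that comes to 15.6 kcal/mol from the first minimum to the last, the products staying together as one complex. Thermal terms were taken from the potential without the correction.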